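The forecaster could see the two structures, the list of bonds that change, and the level and medium that were asked for. It could see no energy, no distance and no bond order from the calculation.

What do the structures show? The reactant `O=[C:3]1NC=[CH:7][CH2:9]1` is a five-membered ring and the product `O=[CH:3]NC=[C:7]=[CH2:9]` is an open chain. C3-C9 breaks, and that opens the ring. H7 leaves C7 and ends on the carbonyl carbon: C7-H7 breaks and C3-H7 forms. C3 is joined to C7 through C9, so the reacting atoms C3, C9, C7 and H7 make a ring of four.

How high would the barrier be? The forecaster reasoned that H7 must cross a gap inside a four-membered arrangement while the ring bond stretches. It thought that the hydrogen could not approach the receiving carbon along a good line. It reasoned that the conjugation of the ring would be given up on the way. The forecaster judged that the carbonyl group would be of small help, since a vinylic carbon should be a poor source of a hydride-like hydrogen. A very high barrier was expected.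

Where would H7 stand at the saddle point? The forecaster pictured it roughly midway between the two carbons. It expected the new bond to H7 to be slightly longer than the old one, since the carbon-carbon cleavage was thought to trail the hydrogen motion a little. The hydrogen transfer should look close to symmetric, so the forecaster concluded that the transition state would be central.

What does the geometry of the saddle point look like? The calculation starts from a C7-H7 distance of 1.09 Å at the reactant end of the path and a C3-C9 distance of 1.54 Å. At the top it gives lengths of 1.81 Å for C3-H7 and 1.56 Å for C7-H7 and 1.88 Å for C3-C9 at the transition state.

How far has each bond changed there? For this question the bond orders are of Wiberg's kind, in the IAO basis and the charges are IAO charges, at B3LYP-D3(BJ)/def2-SVP. By that measure C7-H7 has covered 86% of the way to its product bond order at the transition state, while C3-H7 has covered 5% of the way to its product bond order. For the ring bond, C3-C9 has covered 49% of the way to its product bond order. Over all of them, on average the three forming and breaking bonds stand at 47% of their change in bond order. On the sequence, along the path C7-H7 changes before C3-H7, and the path runs in one stage.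

What does H7 carry as it crosses? The calculation gives H7 with a charge of 0.15 e at the reactant end of the path and then H7 with a charge of 0.33 e at the transition state.

What does the climb cost? For the energies, the level is ωB97M-V/def2-TZVP//B3LYP-D3(BJ)/def2-SVP in the gas phase and the energies are given in electronic energy, unless something else is named; a barrier is counted from the minimum at the reactant end of the path. The calculation gives a barrier of 136.4 kcal/mol in electronic energy above the minimum at the reactant end of the path at ωB97M-V/def2-TZVP//B3LYP-D3(BJ)/def2-SVP in the gas phase. The other end of the path lies at a reaction energy of 37.8 kcal/mol in electronic energy between the minima at the two ends of the path at ωB97M-V/def2-TZVP//B3LYP-D3(BJ)/def2-SVP in the gas phase.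

Now the verdicts, one at a time. On the barrier: the blind forecast of 78.0 kcal/mol for the barrier in electronic energy above the minimum at the reactant end of the path at ωB97M-V/def2-TZVP//B3LYP-D3(BJ)/def2-SVP in the gas phase came out 58.4 kcal/mol too low.

On the bond that H7 makes: the blind forecast of 1.45 Å for C3-H7 at the transition state came out 0.36 Å too short.

On the bond that H7 gives up: the forecast of 1.40 Å for C7-H7 came out 0.16 Å too short.

On the position of the saddle point: the blind forecast that the transition state would be central holds: the transition state is central.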